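`[CH2:9]=[N+:5]=[N-:3].CCOC(=O)C[C:7]#[CH:2]`

The diazo carbon C9 of `C=[N+]=[N-]` carries two hydrogens, and in `CC=[N+]=[N-]` a methyl group stands in place of one of them. The alkyne in both members is `[CH:2]#[C:7]CC(=O)OCC`: its internal carbon C7 bears the methylene of the ester chain, and its terminal carbon C2 bears a hydrogen. For the hydrogen member the reaction as drawn is `[CH2:9]=[N+:5]=[N-:3].CCOC(=O)C[C:7]#[CH:2]>>CCOC(=O)C[C:7]1=[CH:2][N:3]=[N:5][CH2:9]1`. C9-C7 forms and N3-C2 forms, and a ring of five atoms closes. The one change sits directly on an atom that gains a bond.

What should a methyl group on C9 do? From the structures one would expect it to release electrons into the diazo carbon and raise the filled orbital of the dipole. The forecaster reasoned that this would narrow the orbital gap to the alkyne and so lower the barrier. Some cost would stand against this gain, with the methyl group on the carbon that attacks the substituted C7. The forecaster judged that this cost would cancel part of the gain. The forecaster concluded that the methyl member would have the lower barrier, and it guessed a figure for the difference between the two.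

The level is ωB97M-V/def2-TZVP//B3LYP-D3(BJ)/def2-SVP in the gas phase, the energies are given in electronic energy and a barrier is counted from the separated molecules, unless something else is named. Concerning the order of the two barriers, the blind forecast that the methyl member would have the lower barrier holds: the barrier in electronic energy above the separated molecules at ωB97M-V/def2-TZVP//B3LYP-D3(BJ)/def2-SVP in the gas phase for the methyl member, 14.7 kcal/mol, is lower than that for the hydrogen member, 16.0 kcal/mol. The barrier in electronic energy above the separated molecules at ωB97M-V/def2-TZVP//B3LYP-D3(BJ)/def2-SVP in the gas phase of the methyl member lies 1.3 kcal/mol below that of the hydrogen member. The blind forecast of 1.3 kcal/mol for the gap by which the methyl member would lie below the other, both barriers taken in electronic energy above the separated molecules at ωB97M-V/def2-TZVP//B3LYP-D3(BJ)/def2-SVP in the gas phase, came out exactly right, which counts as a hit.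

What do the two transition states look like? Bond orders are Wiberg bond orders in the IAO basis and charges are IAO charges, at B3LYP-D3(BJ)/def2-SVP. The transition state is early in both members.

What happens at the atom that carries the change? The atom to look at is C9, the carbon with the new group. The charge on C9 at the transition state of the hydrogen member, -0.30 e, is more negative than that at the transition state of the methyl member, -0.13 e.

How far have the new bonds come, C9-C7 at the changed carbon and N3-C2 at the other end of the dipole, and what sits on the remaining reacting atoms? The two members are about the same in the share of its change in bond order that C9-C7 has made, the share of its change in bond order that N3-C2 has made, the charge on N3, the charge on C7 and the charge on C2, all at the transition state.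

Where does each member end? The products are `CCOC(=O)CC1=CN=NC1` and `CCOC(=O)CC1=CN=N[C@@H]1C`, each with its ring closed. For the whole step, the reaction energy in electronic energy between the separate, relaxed molecules of the two sides at ωB97M-V/def2-TZVP//B3LYP-D3(BJ)/def2-SVP in the gas phase for the methyl member, -61.0 kcal/mol, is lower than that for the hydrogen member, -58.4 kcal/mol.

How far does the effect of the methyl group hang on the level? The barrier in electronic energy above the separated molecules at B3LYP-D3(BJ)/def2-SVP in the gas phase for the methyl member, 10.9 kcal/mol, is lower than that for the hydrogen member, 12.1 kcal/mol.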